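How high is the barrier of this step, and how far does that number differ from one level of theory to another?

Start with the ring of five atoms in which the bonds change at the saddle point, here in the reaction as drawn: `Br[C:8]#[N+:5][O-:9].C/[CH:1]=[CH:4]/c1cccc(Cl)c1>>C[C@@H:1]1[C:8](Br)=[N:5][O:9][C@H:4]1c1cccc(Cl)c1`. C8, N5 and O9 come from the bromine-bearing molecule, and C1 and C4 come from the alkene. C1 carries the methyl group, and C4 carries the chlorinated benzene ring. Two new bonds appear in the product: C8-C1 forms and O9-C4 closes the ring. C1-C4 drops to a single bond. C8-N5 is drawn triple on the left and double on the right.

As drawn, from left to right, this step is a 1,3-dipolar cycloaddition of a nitrile oxide to an alkene.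

The saddle point and the minima on both sides were optimised at B3LYP-D3(BJ)/def2-SVP, and every other level is a single point on those structures. Two questions are open. How high does each level place the saddle point? And how far does each single point stand from the geometry's own level?

Before any energy, one convention: unless the sentence names something else, read every energy as electronic energy at B3LYP-D3(BJ)/def2-SVP in the gas phase and every barrier as measured from the separated molecules. The optimisation level itself yields a 4.5 kcal/mol barrier at B3LYP-D3(BJ)/def2-SVP in the gas phase, in electronic energy, above the separated molecules. Now the single points, one at a time. The first gives a 9.6 kcal/mol barrier at ωB97X-D/def2-SVP//B3LYP-D3(BJ)/def2-SVP in the gas phase, in electronic energy, above the separated molecules. The second gives a 9.9 kcal/mol barrier at ωB97M-V/def2-TZVP//B3LYP-D3(BJ)/def2-SVP in the gas phase, in electronic energy, above the separated molecules. The third gives a 9.1 kcal/mol barrier at M06-2X/6-31G(d)//B3LYP-D3(BJ)/def2-SVP in the gas phase, in electronic energy, above the separated molecules.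

What about the two ends of the step? The optimisation level yields a -48.2 kcal/mol reaction energy at B3LYP-D3(BJ)/def2-SVP in the gas phase, in electronic energy, between the separate, relaxed molecules of the two sides. In the same sequence of single points, the first gives a -54.6 kcal/mol reaction energy at ωB97X-D/def2-SVP//B3LYP-D3(BJ)/def2-SVP in the gas phase, in electronic energy, between the separate, relaxed molecules of the two sides. The second gives a -56.6 kcal/mol reaction energy at ωB97M-V/def2-TZVP//B3LYP-D3(BJ)/def2-SVP in the gas phase, in electronic energy, between the separate, relaxed molecules of the two sides. The third gives a -60.3 kcal/mol reaction energy at M06-2X/6-31G(d)//B3LYP-D3(BJ)/def2-SVP in the gas phase, in electronic energy, between the separate, relaxed molecules of the two sides.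

That leaves your second point, the distance of each barrier from the geometry's own level, and we keep the same sequence. For the first single point, set against B3LYP-D3(BJ)/def2-SVP, ωB97X-D/def2-SVP//B3LYP-D3(BJ)/def2-SVP raises the barrier, counted from the separated molecules, by 5.1 kcal/mol; both barriers are in electronic energy in the gas phase. For the second, set against B3LYP-D3(BJ)/def2-SVP, ωB97M-V/def2-TZVP//B3LYP-D3(BJ)/def2-SVP raises the barrier, counted from the separated molecules, by 5.4 kcal/mol; both barriers are in electronic energy in the gas phase. For the third, set against B3LYP-D3(BJ)/def2-SVP, M06-2X/6-31G(d)//B3LYP-D3(BJ)/def2-SVP raises the barrier, counted from the separated molecules, by 4.6 kcal/mol; both barriers are in electronic energy in the gas phase.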